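A: The forecaster thought at once of a push-pull pair on seeing `C=[C:5](C[C:2](C)=[C:1](N)N)[CH:7]=O`. It reasoned that C2 of the diaminoalkene would be the electron-rich end, and it mistook C5 of the enal unit for the electron-poor one, which in an enal's alkene is the β carbon, here the terminal methylene. On that premise, the approach of C2 and C5 was expected to set the process going.

B: And the formyl group?

A: The forecaster pictured C7 sliding across once the small ring had begun to close. It thought that C1 would then look like an amidinium carbon and that such a carbon could accept the acyl group. The contact between C2 and C5 should on that reasoning be the tighter of the two new contacts at the saddle point, and the one between C1 and C7 was expected to remain the more open.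

B: What did it think of the product, `C=[C:5]1C[C:2]1(C)[C:1](N)(N)[CH:7]=O`?

A: The forecaster argued that a small ring is built and that the conjugation of both the enal and the enediamine would be given up. The step was expected to cost energy, and the saddle point should then look like the product. For the barrier it reasoned that cutting a carbon-carbon bond inside one step would be costly, and it expected a value above that of an ordinary intramolecular addition.

B: Before any numbers, let me read the drawing. C1-C7 forms, C2-C5 forms and closes a three-membered ring, C5-C7 breaks, and C1-C2 drops to a single bond. The reacting atoms make a ring of four at the transition state. Where does the formyl carbon stand there?

A: The optimised saddle point has a C1-C7 distance of 1.62 Å at the transition state, set against a C1-C7 distance of 1.54 Å at the product end of the path. On that distance, the blind forecast of 2.20 Å for C1-C7 at the transition state was 0.58 Å too long.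

B: And the ring closure?

A: The same structure shows a C2-C5 distance of 1.78 Å, while the finished ring has a C2-C5 distance of 1.47 Å at the product end of the path. The blind forecast of 1.98 Å for C2-C5 at the transition state was 0.20 Å too long. The guess that C2-C5 would be the tighter of the two new contacts does not hold.

B: The departing bond?

A: In the calculation it goes from a C5-C7 distance of 1.49 Å at the reactant end of the path to a C5-C7 distance of 1.76 Å at the transition state.

B: Lengths are one measure. How far have the bonds come electronically?

A: A word on definitions: bond orders are Wiberg bond orders in the IAO basis and charges are IAO charges, at B3LYP-D3(BJ)/def2-SVP. By that measure C1-C7 has covered 84% of the way to its product bond order at the transition state, and C2-C5 has covered 44% of the way to its product bond order. For the third bond, C5-C7 has covered 41% of the way to its product bond order.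

B: What of the sequence on the way up?

A: Along the path C1-C7 changes before C2-C5, and along the path C1-C7 changes before C5-C7. The guess that the C2-C5 closure would start the process, with C7 following, does not hold. Still, along the path the bonds change in one stage.

B: Then where on the path does the saddle point lie?

A: On average the three forming and breaking bonds stand at 57% of their change in bond order at the transition state. As to its position, the blind forecast that the transition state would be late does not hold: the saddle point is central.

B: Now the energies. Under which convention?

A: This one: what follows is electronic energy at ωB97M-V/def2-TZVP on geometries from B3LYP-D3(BJ)/def2-SVP in the gas phase wherever nothing else is named, with each barrier counted from the minimum at the reactant end of the path. The two ends of the path are separated by a 23.0 kcal/mol reaction energy in electronic energy between the minima at the two ends of the path at ωB97M-V/def2-TZVP//B3LYP-D3(BJ)/def2-SVP in the gas phase.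

B: And the climb? Do the other functionals tell us anything?

A: The geometry level itself yields a barrier in electronic energy above the minimum at the reactant end of the path at B3LYP-D3(BJ)/def2-SVP in the gas phase that comes to 72.1 kcal/mol. A second functional returns a barrier in electronic energy above the minimum at the reactant end of the path at M06-2X/def2-TZVP//B3LYP-D3(BJ)/def2-SVP in the gas phase that comes to 69.1 kcal/mol. The reference value is a barrier in electronic energy above the minimum at the reactant end of the path at ωB97M-V/def2-TZVP//B3LYP-D3(BJ)/def2-SVP in the gas phase that comes to 69.4 kcal/mol. The blind forecast of 38.0 kcal/mol for the barrier in electronic energy above the minimum at the reactant end of the path at ωB97M-V/def2-TZVP//B3LYP-D3(BJ)/def2-SVP in the gas phase was 31.4 kcal/mol too low.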